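A: In `COC(=O)[C:2]1=[C:7](c2cc(F)cc(F)c2)[CH2:1][O:3][C:8](=O)[CH2:9]1>>COC(=O)[C:2]([C:7](c1cc(F)cc(F)c1)=[CH2:1])=[CH2:9].O=[C:8]=[O:3]` two bonds have to break, C9-C8 and C1-O3, and no new bond between separate atoms has to be made. What has to be made is double-bond character: C9-C2, C7-C1 and O3-C8 each rise to a double bond, while C2-C7 drops to a single bond.

B: Start with the reactant. What exactly is the ring?

A: It is a six-membered cyclic ester. Going round it, C2 is double-bonded to C7, C7 is joined to the methylene carbon C1, C1 to the ring oxygen O3, O3 to the carbonyl carbon C8, C8 to the methylene carbon C9, and C9 back to C2.

B: And the substituents?

A: C2 carries the methyl ester group, and C7 carries a phenyl ring with two fluorine atoms. The bonds to these two groups are absent from the list of changes.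

B: Which atoms leave the ring?

A: C8 leaves with O3 and its carbonyl oxygen. The carbon of that unit is held to the ring through C9-C8, and its ring oxygen is held through C1-O3. Once both of those bonds are broken, the unit is the linear molecule `O=C=O`.

B: What remains of the ring?

A: An open chain of four carbons, C9, C2, C7 and C1, remains. Its two outer carbons are methylene ends, each double-bonded to its neighbour, and the single bond lies between the two inner carbons. That chain is the diene `[CH2:9]=[C:2]([C:7](=[CH2:1])c1cc(F)cc(F)c1)C(=O)OC`, with the ester group on C2 and the fluorinated phenyl ring on C7.

B: How high is the barrier to all of this?

A: No structure was relaxed in a solvent: each number there rests on single points at the gas-phase geometries and is set against the gas phase; energies are electronic, at B3LYP-D3(BJ)/def2-SVP, the barrier counted from the minimum at the reactant end of the path; 0.5 kcal/mol or less counts as about the same. The calculation gives a barrier of 43.0 kcal/mol in the gas phase.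

B: In acetonitrile the conductor-like model lowers the barrier by 1.5 kcal/mol and SMD lowers it by 1.5 kcal/mol.

A: In toluene the conductor-like model lowers the barrier by 0.8 kcal/mol and SMD lowers it by 0.7 kcal/mol.

B: Of the two solvents in the conductor-like model, acetonitrile gives the lower barrier, by 0.7 kcal/mol.

A: By charge is meant the IAO charge.

B: The labelled atoms are the six ring atoms of the reactant as drawn, C2, C7, C1, O3, C8 and C9, and at them C9-C8 and C1-O3 break, C9-C2, C7-C1 and O3-C8 rise to double bonds, and C2-C7 drops to a single bond.

A: At the transition state the labelled atoms bear 0.15 e more charge, signs aside, than at the reactant end of the path.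

B: Of every 100 steps computed alike whose labelled atoms bear over 0.10 e more charge, signs aside, at the transition state, acetonitrile in the conductor-like model lowers the barrier in 64, leaves it about the same in 20 and raises it in 16: this step is one of the 64 with the lower barrier; in SMD acetonitrile lowers this step's barrier.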